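Picture what the forecaster had on the desk: two drawn molecules, the product, the bonds that change, and the question. What was missing? Every number of the calculation. You start from the same place, so look at the drawing yourself: `CC(=O)[C:3]#[N+:9][O-:1].C[C:4]#[C:6]Br>>CC(=O)[c:3]1[n:9][o:1][c:6](Br)[c:4]1C`. To fix the names, partner A is `CC(=O)[C:3]#[N+:9][O-:1]`, which bears O1, C3 and N9, and partner B is `C[C:4]#[C:6]Br`, which bears C4 and C6. In partner A an acetyl group sits on C3, and the chain runs on from C3 through N9 to O1, which carries the formal negative charge. In partner B a methyl group sits on C4 and bromine sits on C6. The bonds C3-C4 and O1-C6 form, and the product is a five-membered ring that still bears the acetyl group, the methyl group and the bromine.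

How did the reasoning go from there? The forecaster reasoned that the acetyl group pulls electron density away from C3. It reasoned that the methyl group pushes density toward C4. The contact between these two carbons should therefore be the charge-matched one, and its distance at the saddle point was expected to be the tighter of the two. At the bromine end the forecaster pictured a slower closure, and the contact of oxygen with carbon was expected to stay more stretched. For the climb, the forecaster thought additions of this kind to be easy by nature. It reasoned that the acetyl group would bring the frontier orbitals of the two partners closer and take something off the barrier. Bending the triple bond out of line and the presence of bromine should, in the forecaster's view, put some of that back. As for the look of the saddle point, the forecaster judged that the strong release of energy and the stretched forming bonds would place it in the middle of the path.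

Now to the optimised saddle point, where the reacting atoms form a ring of five atoms. Begin with the carbon-carbon contact: the structure has C3-C4 measuring 2.28 Å at the transition state. On this distance, the forecast of 2.20 Å for C3-C4 is 0.08 Å shorter than the calculated value and counts as a hit. And the other end of the ring? There you find O1-C6 measuring 2.42 Å. The forecast of 2.45 Å for O1-C6 is 0.03 Å longer than the calculated value and counts as a hit.

What does the climb cost? One convention before any energy: the level is ωB97M-V/def2-TZVP//B3LYP-D3(BJ)/def2-SVP in the gas phase and the energies are given in electronic energy, unless something else is named; a barrier is counted from the separated molecules. The choice of functional matters here, as you can see for yourself: with the saddle point and the minima on both sides kept as optimised at B3LYP-D3(BJ)/def2-SVP, the barrier in electronic energy above the separated molecules in the gas phase comes to 11.3 kcal/mol at B3LYP-D3(BJ)/def2-SVP, 9.4 kcal/mol at B3LYP-D3(BJ)/6-31G(d), 18.6 kcal/mol at M06-2X/def2-TZVP, 18.3 kcal/mol at ωB97X-D/def2-TZVP and 15.8 kcal/mol at ωB97M-V/def2-TZVP. For the barrier itself, the blind forecast of 14.0 kcal/mol for the barrier in electronic energy above the separated molecules at ωB97M-V/def2-TZVP//B3LYP-D3(BJ)/def2-SVP in the gas phase lies 1.8 kcal/mol under the calculated value and counts as a hit.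

The remaining question is where on the path the saddle point lies, and for that you need a measure of bonding. A word on terms: by bond order is meant the Wiberg bond order in the IAO basis, by charge the IAO charge, at B3LYP-D3(BJ)/def2-SVP. Taken bond by bond, C3-C4 has covered 20% of the way to its product bond order at the transition state, and O1-C6 has covered 14% of the way to its product bond order. The calculation also reports that on average the two forming bonds stand at 17% of their change in bond order. Concerning the position, the blind forecast that the transition state would be central does not hold: this is an early transition state.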